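Which groups sit on the reacting atoms? The reaction as drawn is `C[CH:7]=[N+:9]=[N-:6].C/[CH:2]=[N:8]/c1ccc(F)cc1>>C[C@H:7]1[N:9]=[N:6][N:8](c2ccc(F)cc2)[C@H:2]1C`. The step drawn here, read from left to right, is a 1,3-dipolar cycloaddition of a diazo compound to an imine.

What does the diazo compound `C[CH:7]=[N+:9]=[N-:6]` bring? C7 carries one methyl group and one hydrogen, and a double bond joins it to N9. N9 bears the formal positive charge. A second double bond joins N9 to N6, the end nitrogen, which bears the formal negative charge.

What does the imine `C/[CH:2]=[N:8]/c1ccc(F)cc1` bring? C2 also carries one methyl group and one hydrogen, and a double bond joins it to N8. N8 carries a phenyl ring with a fluorine atom para to the nitrogen.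

Which new bonds join the two molecules? C7-C2 forms, a new bond between the two carbons that carry the methyl groups. N6-N8 forms, a new bond between the end nitrogen of the diazo compound and the imine nitrogen. That makes two new bonds.

What happens to the bonds already present? C7-N9 drops to a single bond, and C2-N8 drops to a single bond. N9-N6 is drawn as a double bond on both sides of the arrow. No bond breaks, and every atom of both molecules is present in the product.

Which atoms make up the saddle point? There the reacting atoms C7, N9, N6, N8 and C2 form a ring of five atoms.

What is new in the product `C[C@H:7]1[N:9]=[N:6][N:8](c2ccc(F)cc2)[C@H:2]1C`? A ring now links the two former molecules, and it is drawn with no formal charges. C7 and C2 are each drawn as stereocentres, and the fluorinated phenyl ring stands on the ring nitrogen N8.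

B3LYP-D3(BJ)/def2-SVP, gas phase, for energies, geometries and harmonic frequencies alike; in this class two molecules meet at the saddle point, and both barriers count from the separated molecules.

The energy that vibrations keep at absolute zero, the zero-point energy, differs between starting point and saddle point: that difference is added.

A correction of +1.8 kcal/mol leads from 12.3 kcal/mol in electronic energy to 14.1 kcal/mol with zero-point energy.

54 reactions counted for the class: a median correction of +1.7 kcal/mol, four in five between +1.2 kcal/mol and +2.1 kcal/mol.

For a further reaction of the class: its electronic barrier plus 1.7 kcal/mol, margin 0.5 kcal/mol: enough in at least four of five counted reactions.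

Here: 14.0 kcal/mol by the sum, 14.1 kcal/mol by the calculation: 0.1 kcal/mol apart, inside the margin.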